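`N#C[C:2]1(C#N)[CH2:5][N:3]1c1c(F)c(F)c(F)c(F)c1F>>N#C[C-:2](C#N)[N+:3](c1c(F)c(F)c(F)c(F)c1F)=[CH2:5]`

`N#C[C:2]1(C#N)[CH2:5][N:3]1c1ccncc1>>N#C[C-:2](C#N)[N+:3](c1ccncc1)=[CH2:5]`

Read from left to right, both reactions drawn here are of one class: each is a ring opening of an aziridine to an azomethine ylide.

The one change between the two structures is the group on N3: a pentafluorophenyl group in the pentafluorophenyl member, a 4-pyridyl group in the 4-pyridyl member. Everything else in the two drawings is identical. Note to self, the common core first: each reactant has a three-membered ring made of C2, N3 and C5. C2 carries two cyano groups, and C5 is a methylene carbon with two hydrogens.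

The bond change is the same in both reactions. C2-C5 breaks, and the ring opens there. No new sigma bond forms. N3-C5 rises to a double bond. C2 and N3 stay joined by a single bond.

Now the varied group. In the pentafluorophenyl member it is a six-carbon ring with fluorine on each of the five carbons other than the one attached to N3. In the 4-pyridyl member it is a six-membered ring with one ring nitrogen, placed across the ring from the carbon attached to N3. Either way, the group sits directly on a reacting atom: N3 is bonded to both ends of the breaking bond.

Each product is an open chain, with a methylene end at C5. N3 bears a formal positive charge and the varied group. C2 bears a formal negative charge and both cyano groups.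

Gaps of 1.0 kcal/mol or less are left uncalled; electronic energy and the gas phase apply to every barrier here; either member's barrier starts from the reactant at its lowest located minimum; each structure is the one optimised at B3LYP-D3(BJ)/def2-SVP, whatever the level of its energy.

At B3LYP-D3(BJ)/def2-SVP the barrier is 29.2 kcal/mol for the pentafluorophenyl member and 25.2 kcal/mol for the 4-pyridyl member; between the two lies a gap of 4.0 kcal/mol, the 4-pyridyl member being the lower.

The barriers at B3LYP-D3(BJ)/def2-TZVP are 30.2 kcal/mol for the pentafluorophenyl member and 25.7 kcal/mol for the 4-pyridyl member; the 4-pyridyl member's is the lower by 4.5 kcal/mol.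

Going from B3LYP-D3(BJ)/def2-SVP to B3LYP-D3(BJ)/def2-TZVP, the barrier of the pentafluorophenyl member moves by +1.0 kcal/mol, that of the 4-pyridyl member by +0.5 kcal/mol; the gap between the two, counted as the 4-pyridyl member's barrier less the pentafluorophenyl member's, changes from -4.0 kcal/mol to -4.5 kcal/mol, by 0.5 kcal/mol.

Taking the counted pairs of the class together, 90 pairs of 50 reactions, by size, the median move is 0.6 kcal/mol for a barrier and 0.1 kcal/mol for a gap, and eight gaps of ten move by 0.1 kcal/mol or less; the order that is called at B3LYP-D3(BJ)/def2-SVP, in 16 pairs, stands at B3LYP-D3(BJ)/def2-TZVP in 14, is turned round in none and is too close to call in 2; the count takes in this pair too.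

For a further pair of this class, what the gap is at B3LYP-D3(BJ)/def2-SVP serves as the estimate at B3LYP-D3(BJ)/def2-TZVP, and eight of ten stay within 0.1 kcal/mol of that; a barrier by itself moves by 0.6 kcal/mol in the median, at least twice as far as a gap (0.1 kcal/mol); what is counted is what the change of level does to a pair's gap, not the error of either level.

This pair's gap moves by 0.5 kcal/mol, beyond the allowance of 0.1 kcal/mol; the order of the two holds, with the 4-pyridyl member the lower at B3LYP-D3(BJ)/def2-SVP as at B3LYP-D3(BJ)/def2-TZVP.

How often such an estimate holds was counted on some computed cases of the class; for further cases it may hold less often.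

On the same geometries the more reliable ωB97M-V/def2-TZVP gives barriers of 38.5 kcal/mol for the pentafluorophenyl member and 33.5 kcal/mol for the 4-pyridyl member.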